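Reading the partners first. In `CC/[CH:5]=[N+:8](/C)[O-:3]`, C5 carries an ethyl group and a hydrogen and is double-bonded to N8; N8 carries a methyl group and O3, with the positive charge on N8 and the negative charge on O3. In `COC[CH:4]=[CH2:7]`, C4 carries the methoxymethyl group, C7 is a methylene end, and the double bond joins C4 and C7. The product is `CC[C@H:5]1[N:8](C)[O:3][CH2:7][C@@H:4]1COC`: a five-membered ring runs through C5, N8, O3, C7 and C4, with the ethyl group on C5, the methoxymethyl group on C4 and the methyl group on N8. Two bonds form, C5-C4 and O3-C7. C5-N8 drops to a single bond, and C4-C7 drops to a single bond.

The step drawn here, read from left to right, is a 1,3-dipolar cycloaddition of a nitrone to an alkene.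

The saddle point and the minima on both sides were optimised at B3LYP-D3(BJ)/def2-SVP in gas phase. At the saddle point the five reacting atoms form a ring, endo with methoxymethyl as the reference group. Every other level below is a single point on those geometries. How high is the barrier at the geometry's own level, what is the reaction energy there, and how far do the numbers differ at the other levels?

Unless something else is named, an energy here is an electronic energy at B3LYP-D3(BJ)/def2-SVP in the gas phase and a barrier is counted from the separated molecules. The calculation places the saddle point at a barrier of 8.6 kcal/mol above the separated molecules, in electronic energy at B3LYP-D3(BJ)/def2-SVP in the gas phase. The two sides of the step are separated by a -29.4 kcal/mol reaction energy between the separate, relaxed molecules of the two sides, in electronic energy at B3LYP-D3(BJ)/def2-SVP in the gas phase.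

Now hold the functional and swap the basis set. That single point shows a barrier of 7.7 kcal/mol above the separated molecules, in electronic energy at B3LYP-D3(BJ)/6-31G(d)//B3LYP-D3(BJ)/def2-SVP in the gas phase. For the two sides it has a -31.4 kcal/mol reaction energy between the separate, relaxed molecules of the two sides, in electronic energy at B3LYP-D3(BJ)/6-31G(d)//B3LYP-D3(BJ)/def2-SVP in the gas phase. With B3LYP-D3(BJ)/def2-SVP as the reference, B3LYP-D3(BJ)/6-31G(d)//B3LYP-D3(BJ)/def2-SVP moves the barrier, counted from the separated molecules, by no more than 0.9 kcal/mol, in electronic energy in the gas phase: the two values count as about the same.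

Next, go back to the basis set of the geometry's level and swap the functional. This single point carries a barrier of 10.4 kcal/mol above the separated molecules, in electronic energy at ωB97X-D/def2-SVP//B3LYP-D3(BJ)/def2-SVP in the gas phase. Between the two sides stands a -36.5 kcal/mol reaction energy between the separate, relaxed molecules of the two sides, in electronic energy at ωB97X-D/def2-SVP//B3LYP-D3(BJ)/def2-SVP in the gas phase. With B3LYP-D3(BJ)/def2-SVP as the reference, ωB97X-D/def2-SVP//B3LYP-D3(BJ)/def2-SVP gives a barrier, counted from the separated molecules, that is 1.8 kcal/mol higher, in electronic energy in the gas phase.

Keep that functional and swap the basis set once more. Here the saddle point stands at a barrier of 15.5 kcal/mol above the separated molecules, in electronic energy at ωB97X-D/def2-TZVP//B3LYP-D3(BJ)/def2-SVP in the gas phase. The two sides are separated by a -30.1 kcal/mol reaction energy between the separate, relaxed molecules of the two sides, in electronic energy at ωB97X-D/def2-TZVP//B3LYP-D3(BJ)/def2-SVP in the gas phase. With B3LYP-D3(BJ)/def2-SVP as the reference, ωB97X-D/def2-TZVP//B3LYP-D3(BJ)/def2-SVP gives a barrier, counted from the separated molecules, that is 6.9 kcal/mol higher, in electronic energy in the gas phase.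

Two further functionals remain on that same basis set. The first single point shows a barrier of 13.9 kcal/mol above the separated molecules, in electronic energy at ωB97M-V/def2-TZVP//B3LYP-D3(BJ)/def2-SVP in the gas phase. Its two sides have a -32.7 kcal/mol reaction energy between the separate, relaxed molecules of the two sides, in electronic energy at ωB97M-V/def2-TZVP//B3LYP-D3(BJ)/def2-SVP in the gas phase. With B3LYP-D3(BJ)/def2-SVP as the reference, ωB97M-V/def2-TZVP//B3LYP-D3(BJ)/def2-SVP gives a barrier, counted from the separated molecules, that is 5.3 kcal/mol higher, in electronic energy in the gas phase.

The last single point shows a barrier of 14.8 kcal/mol above the separated molecules, in electronic energy at M06-2X/def2-TZVP//B3LYP-D3(BJ)/def2-SVP in the gas phase. Its two sides have a -31.0 kcal/mol reaction energy between the separate, relaxed molecules of the two sides, in electronic energy at M06-2X/def2-TZVP//B3LYP-D3(BJ)/def2-SVP in the gas phase. With B3LYP-D3(BJ)/def2-SVP as the reference, M06-2X/def2-TZVP//B3LYP-D3(BJ)/def2-SVP gives a barrier, counted from the separated molecules, that is 6.2 kcal/mol higher, in electronic energy in the gas phase.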